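The forecaster thought of charge on seeing `C([N:5](Cc1[nH]c2ccccc2n1)C[C@@H](O)COc1c(C(=O)OC)cccc1)CC[CH2:6][Br:9]>>C([N+:5]1(CCC[CH2:6]1)Cc1[nH]c2c(n1)cccc2)[C@H](COc1ccccc1C(=O)OC)O.[Br-:9]`. The forecaster reasoned that a neutral molecule would become a cation and an anion here.

As drawn, the step is a displacement of bromide by an amine of the same chain, which closes a ring. N5-C6 forms and C6-Br9 breaks. The product holds a five-membered ring, and bromide leaves as a separate ion.

How high should the barrier be? In the gas phase nothing around the molecule would stabilise the separating charge, so the forecaster expected this to cost energy. The forecaster reasoned that closing a five-membered ring should be cheap in entropy. It thought the hydroxyl hydrogen and the hydrogen on the ring nitrogen could reach the departing bromine through weak contacts. The forecaster judged those contacts to be the most important help. Freezing the rotors of the chain should add a cost of its own. The forecaster concluded that the barrier would lie under that of an unassisted displacement in the gas phase, but that it would remain clearly present.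

What should the transition state look like? The forecaster pictured a late structure, since the ring tether and the need for charge separation should favour one. It expected C6-Br9 to be stretched well beyond its normal length. It expected N5-C6 to be fairly advanced.

What does the calculation give for the height? OrbMol v2 (a neural network potential) supplied both energies and geometries. Barriers count from the path's first minimum, as gas-phase free energy (1 atm, 298 K, Grimme's treatment of low modes). The closure of the ring faces a 29.4 kcal/mol barrier. The blind guess of 19.0 kcal/mol for the barrier came out 10.4 kcal/mol too low. The path started from a single initial conformer.

What of the energy of the step as a whole? The two sides differ by a reaction energy that comes to 2.6 kcal/mol from the first minimum to the last, the products lying together as an ion pair.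

How far have the two bonds changed at the saddle point? GFN2-xTB gave the Wiberg bond orders. The computed structure shows a bond order of 0.35 for N5-C6 at the saddle point and a bond order of 0.53 for C6-Br9.

What happens to the breaking bond in terms of length? The reactant has C6-Br9 at 1.96 Å at the path's reactant end. The transition state has C6-Br9 at 2.52 Å at the transition state. The forecast of 2.60 Å for C6-Br9 was 0.08 Å too long.

And the new bond of the ring? The product has N5-C6 measuring 1.51 Å at the path's end. The transition state shows an N5-C6 separation of 2.02 Å at the saddle. The guess of 2.10 Å for N5-C6 came out 0.08 Å too long. The potential was built to copy ωB97M-V in def2-TZVPD. The uphill reaction energy belongs to the gas phase. A polar solvent stabilises the ammonium and bromide ions, and there such a ring closure runs downhill.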